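Notes to self on what "the barrier" means for this cycloaddition. Start with the drawn structures. The diene is `[CH2:7]=[CH:1]/[CH:5]=[CH:9]/Br`, a chain of four carbons running C9, C5, C1, C7. C9 bears the bromine, and C7 is a plain methylene end. The partner is `O=C1[CH:2]=[CH:6]C(=O)C(F)=C1`, a six-membered ring with two carbonyl groups. C6 and C2 each carry one hydrogen and each sit next to a carbonyl carbon. The fluorine is on the other ring alkene, away from the reacting atoms. Two bonds form, C7-C6 and C9-C2. In the same step C1-C5 rises to a double bond, while C7-C1, C5-C9 and C6-C2 each drop to a single bond. The reacting atoms make a ring of six at the transition state, and the approach is endo. Whole reaction: `Br/[CH:9]=[CH:5]/[CH:1]=[CH2:7].O=C1C=C(F)C(=O)[CH:6]=[CH:2]1>>O=C1C=C(F)C(=O)[C@H:6]2[CH2:7][CH:1]=[CH:5][C@@H:9](Br)[C@@H:2]12`.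

What would one expect without any numbers? The forecaster reasoned that both carbonyl groups pull electron density out of the ring alkene, and that the fluorine should add to this pull. It thought the bromine would neither greatly help nor greatly hinder the addition. The forecaster expected the diene to pay something for reaching its cis arrangement. The barrier was therefore expected to sit somewhat below that of a plain diene with an unactivated alkene. For the reaction energy, the forecaster argued that trading two pi bonds for two sigma bonds should release energy, but that breaking the conjugation of the enedione should take back part of the gain.

Convention for everything below: energies are given in electronic energy at ωB97M-V/def2-TZVP//B3LYP-D3(BJ)/def2-SVP in the gas phase, unless something else is named, and a barrier is counted from the separated molecules. For the saddle point the calculation gives a barrier in electronic energy above the separated molecules at ωB97M-V/def2-TZVP//B3LYP-D3(BJ)/def2-SVP in the gas phase that comes to 14.3 kcal/mol. On the height of the climb, the blind forecast of 17.0 kcal/mol for the barrier in electronic energy above the separated molecules at ωB97M-V/def2-TZVP//B3LYP-D3(BJ)/def2-SVP in the gas phase was 2.7 kcal/mol too high. Across the whole step there is a -44.7 kcal/mol reaction energy in electronic energy between the separate, relaxed molecules of the two sides at ωB97M-V/def2-TZVP//B3LYP-D3(BJ)/def2-SVP in the gas phase. The blind forecast of -27.0 kcal/mol for the reaction energy in electronic energy between the separate, relaxed molecules of the two sides at ωB97M-V/def2-TZVP//B3LYP-D3(BJ)/def2-SVP in the gas phase was 17.7 kcal/mol too high.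

Now the kind of energy, one at a time. With vibrations at their lowest level, going from electronic energy to electronic energy with zero-point energy at B3LYP-D3(BJ)/def2-SVP in the gas phase raises the barrier, counted from the separated molecules, by 1.8 kcal/mol. Next, going from electronic energy to enthalpy at B3LYP-D3(BJ)/def2-SVP in the gas phase moves the barrier, counted from the separated molecules, by 0.9 kcal/mol, which counts as about the same. The free energy is a different matter, with a barrier in free energy (harmonic, 1 atm) above the separated molecules at ωB97M-V/def2-TZVP//B3LYP-D3(BJ)/def2-SVP in the gas phase that comes to 30.0 kcal/mol. Treating the low modes after Grimme leaves a barrier in free energy (low modes after Grimme, 1 atm) above the separated molecules at ωB97M-V/def2-TZVP//B3LYP-D3(BJ)/def2-SVP in the gas phase that comes to 30.6 kcal/mol. The standard state of a free energy fixes the concentration or pressure at which every species is counted, and for dissolved species the usual choice is one mole per litre. With that choice the same saddle point has a barrier in free energy (harmonic, 1 M) above the separated molecules at ωB97M-V/def2-TZVP//B3LYP-D3(BJ)/def2-SVP in the gas phase that comes to 28.1 kcal/mol.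

Last, the starting point of the count. The two partners form a complex, and from there I find a barrier in electronic energy above the complex of the two partners at ωB97M-V/def2-TZVP//B3LYP-D3(BJ)/def2-SVP in the gas phase that comes to 16.8 kcal/mol. In free energy the same zero leads to a barrier in free energy (harmonic, 1 atm) above the complex of the two partners at ωB97M-V/def2-TZVP//B3LYP-D3(BJ)/def2-SVP in the gas phase that comes to 20.6 kcal/mol. At the level of the geometry, counted from the complex of the two partners the barrier in electronic energy at B3LYP-D3(BJ)/def2-SVP in the gas phase is 5.6 kcal/mol higher than counted from the separated molecules. The depth of the complex is no sharp number here: in a double-zeta basis close partners borrow each other's basis functions, and that lowers both the complex and the transition state by a few kcal/mol against the separated molecules.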